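The reactant `[H]/[N:8]=[CH:3]\[C:4](O)=[C:1](\C)O` is an open chain of four reacting atoms. N8 is an imine nitrogen that bears one hydrogen and is doubly bonded to C3, a carbon with one hydrogen. C3 is singly bonded to C4, which carries a hydroxyl group, and C4 is doubly bonded to C1, which carries a methyl group and a second hydroxyl group. The two ends of this chain, N8 and C1, are unbonded in the reactant. In the product `C[C@@:1]1(O)[NH:8][CH:3]=[C:4]1O` they are joined, so a ring closes, and C1 now holds four single bonds: to the methyl group, to its hydroxyl group, to C4 and to N8. The drawn structures give the remaining bookkeeping. C1-N8 forms. C4-C1 drops to a single bond. C4-C3 rises to a double bond. C3-N8 drops to a single bond, while N8 keeps its hydrogen. No atom leaves the molecule and no hydrogen changes its place. At the saddle point the reacting atoms form a ring of four atoms, N8, C3, C4 and C1. The saddle point and the minima on both sides were optimised at B3LYP-D3(BJ)/def2-SVP in the gas phase, and every other level is a single point on those structures. How high is the barrier of this ring closure, what does the closure cost or return between the end minima, and how far does each number differ from one level to another? On the convention, barriers are counted from the minimum at the reactant end of the path; unless something else is named they are given in electronic energy, in the gas phase, at B3LYP-D3(BJ)/def2-SVP. For the climb to the saddle point the calculation finds a barrier in electronic energy above the minimum at the reactant end of the path at B3LYP-D3(BJ)/def2-SVP in the gas phase that comes to 54.5 kcal/mol. Between the end points it has a reaction energy in electronic energy between the minima at the two ends of the path at B3LYP-D3(BJ)/def2-SVP in the gas phase that comes to 17.4 kcal/mol. What does the first of the two other levels give? The single points yield a barrier in electronic energy above the minimum at the reactant end of the path at M06-2X/def2-TZVP//B3LYP-D3(BJ)/def2-SVP in the gas phase that comes to 56.9 kcal/mol. Against the geometry's own level, in electronic energy in the gas phase, the change from B3LYP-D3(BJ)/def2-SVP to M06-2X/def2-TZVP//B3LYP-D3(BJ)/def2-SVP raises the barrier, counted from the minimum at the reactant end of the path, by 2.3 kcal/mol. The ring closure itself comes with a reaction energy in electronic energy between the minima at the two ends of the path at M06-2X/def2-TZVP//B3LYP-D3(BJ)/def2-SVP in the gas phase that comes to 14.1 kcal/mol. And the remaining level? Here the computed value is a barrier in electronic energy above the minimum at the reactant end of the path at ωB97M-V/def2-TZVP//B3LYP-D3(BJ)/def2-SVP in the gas phase that comes to 54.9 kcal/mol. Beside it stands a reaction energy in electronic energy between the minima at the two ends of the path at ωB97M-V/def2-TZVP//B3LYP-D3(BJ)/def2-SVP in the gas phase that comes to 13.2 kcal/mol. As for the shift, in electronic energy in the gas phase, the change from B3LYP-D3(BJ)/def2-SVP to ωB97M-V/def2-TZVP//B3LYP-D3(BJ)/def2-SVP moves the barrier, counted from the minimum at the reactant end of the path, by 0.4 kcal/mol, which counts as about the same.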